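Every atom keeps its bonds on both sides of the step, and start and end are drawn alike. The molecule is `FC(F)(c1ccc(c(n1)C)Cn1[c:9]([c:5]([c:11]([c:12]2n1c(n(n2)CC)=O)-[c:7]1[cH:1]cc(Cl)cc1)-[c:6]1[cH:8]cnc[c:3]1[CH3:10])=[O:4])F`. Its central six-membered ring is fused to a five-membered triazolone ring with an ethyl group on nitrogen, and the nitrogen beside C9 carries a methylene link to a pyridine ring bearing methyl and trifluoromethyl groups. The moving part is C5-C6, the bond from the central ring to a second pyridine ring. The step is a biaryl-type turn through the plane. Next to the axis, C11 bears an aryl ring, C9 bears a carbonyl oxygen, C3 bears a methyl group and C8 bears a hydrogen. The origin of the energies and structures is the neural network potential OrbMol v2. At the top of the barrier C11 faces C8 and C9 faces C3. A second flat form, C11 beside C3, was left out.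

The forecaster treated the pyridine as having a single real ortho group, the methyl on C3, set against a central ring flanked on both sides, and judged the specified flat form to be the easier pairing, with the methyl sliding past O4 and the small hydrogen on C8 passing the chlorophenyl group. The methyl against O4 still looked tight to the forecaster, as O4 was held in place by the neighbouring pyridylmethyl-bearing nitrogen and could not bend away easily. The hydrogen on C8 was pictured running into C7 and the ortho position C1, while the chlorophenyl ring could turn away but was buttressed by the fused triazolone. At the saddle point the forecaster anticipated stretching of both central bonds, splaying of the exocyclic angles and bending of the ring out of plane, with little conjugation gained in the flat form. A weak attraction between methyl hydrogens and oxygen, and the smaller size of oxygen, suggested a barrier a little under that of a biaryl with methyl groups at each of those ortho sites. For the start, the forecaster pictured the rings as almost perpendicular, tilted a little by edge-to-face contact with the neighbouring chlorophenyl ring.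

The calculation followed this turn from the starting form to the final form. Energies are gas-phase electronic energy, counted from the starting minimum, save where noted. The path passes through a saddle point 20.0 kcal/mol above the start in electronic energy. The barrier belongs to one starting conformer. On the barrier in electronic energy the forecaster offered 20.5 kcal/mol, which is 0.5 kcal/mol too high. The same saddle point carries 22.1 kcal/mol as the free energy of activation at 298 K (Grimme's treatment of low modes). End minus start is 0.1 kcal/mol in electronic energy, too little to call one the lower, and in free energy at 298 K, the end minus the start is 0.2 kcal/mol. The potential mimics ωB97M-V in def2-TZVPD.

Along the same path the geometry runs as follows. The twist of one ring against the other is about 65° in the starting form, 9° at the top of the barrier and about 70° in the final form. For the twist at the start the forecast came to 80°, about 15° too wide. The torsion C11-C5-C6-C3 is 171° at the top of the barrier. C5-C6 reads 1.50 Å at the top of the barrier, against 1.49 Å in the starting form and 1.49 Å in the final form, and the angle C5-C6-C3 passes from 121° through 128° at the top of the barrier to 122°. Where C11 passes C8, C7···H8 closes to 2.25 Å at the top of the barrier, and where C9 passes C3, O4···H10 closes to 2.28 Å at the top of the barrier. The motion extends beyond C5-C6: C11-C7 turns as well on the way.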